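`CC[C@@:1]1(c2ccc([N+](=O)[O-])cc2)[CH2:7][C:3](=O)[O:2]1`

An ethyl group and a para-nitrophenyl group sit on C1, the ring carbon bonded to O2, and the step as drawn is `CC[C@@:1]1(c2ccc([N+](=O)[O-])cc2)[CH2:7][C:3](=O)[O:2]1>>CC[C:1](c1ccc([N+](=O)[O-])cc1)=[O:2].O=[C:3]=[CH2:7]`. As drawn, from left to right, this step is a [2+2] cycloreversion of a beta-lactone to a ketene and a carbonyl compound. The reactant, `CC[C@@:1]1(c2ccc([N+](=O)[O-])cc2)[CH2:7][C:3](=O)[O:2]1`, is one molecule with a four-membered lactone ring and a separate six-membered benzene ring. In the reactant C1 is a stereocentre, with O2, C7, the ethyl group and the para-nitrophenyl group as its four different substituents. C7 is a methylene carbon between C1 and C3. C3 is the carbonyl carbon of the lactone, bonded to C7 and O2 and bearing an oxygen outside the ring. The product side holds two separate molecules. One is the ketone `CC[C:1](=[O:2])c1ccc([N+](=O)[O-])cc1`, in which C1 is a carbonyl carbon bearing the ethyl group and the para-nitrophenyl group and carries no stereocentre. The other is ketene, `[CH2:7]=[C:3]=O`, in which C7 is a terminal methylene carbon and C3 is bonded to C7 and to the oxygen that was the carbonyl oxygen of the lactone. Two bonds of the ring break, C7-C1 and O2-C3. O2 leaves C3 and stays on C1, where C1-O2 rises to a double bond. C7 stays on C3, where C7-C3 rises to a double bond. As drawn, the product side has no bond between two atoms that were unbonded in the reactant. One set of geometries, optimised at B3LYP-D3(BJ)/def2-SVP, serves both levels; the energies are electronic, in the gas phase; by reaction energy is meant the difference between the separate, relaxed molecules of the two sides. This step's reaction energy is 26.6 kcal/mol at B3LYP-D3(BJ)/def2-SVP and 21.1 kcal/mol at B3LYP-D3(BJ)/def2-TZVP, a shift of -5.5 kcal/mol. Over 167 counted steps of this class, shifts run from -7.3 kcal/mol to -5.4 kcal/mol in eight cases of ten, with a median of -5.9 kcal/mol; this step, one of those counted, lies inside that span. Given a further step of the class, take 5.9 kcal/mol off its reaction energy at B3LYP-D3(BJ)/def2-SVP to estimate the one at B3LYP-D3(BJ)/def2-TZVP, give or take 1.4 kcal/mol (how far the span above reaches from its median); the margin is on the shift between the two levels alone, not on how accurate either level is. This step by the rule: 26.6 kcal/mol less 5.9 kcal/mol comes to 20.7 kcal/mol, against 21.1 kcal/mol at B3LYP-D3(BJ)/def2-TZVP, 0.4 kcal/mol away, inside the margin.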